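Which bonds must be made and broken in `O=[C:2]=[CH:4]Br.O=[C:7]=[CH:5]Br>>O=[C:2]1[C@@H:4](Br)[C:7](=O)[C@@H:5]1Br`, and what does the calculation give for the barrier of this step?

As drawn, from left to right, this step is a [2+2] cycloaddition of two ketenes to a cyclobutane-1,3-dione.

Two bonds form, C4-C7 and C2-C5, and none breaks outright; C4-C2 drops to a single bond and C5-C7 drops to a single bond. Both molecules are bromoketene: in one, C2 carries the doubly bonded oxygen and is double-bonded to C4, and C4 carries one hydrogen and one bromine; in the other, C7 and C5 hold the same places. Each new bond joins the oxygen-bearing carbon of one molecule to the bromine-bearing carbon of the other. The product ring has four carbons in the order C2, C4, C7, C5, with the carbonyl carbons C2 and C7 opposite each other. C4 and C5 are the two stereocentres of the product, each drawn with a defined configuration.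

A barrier is counted from the separated molecules; the barriers told here are electronic energies, all at B3LYP-D3(BJ)/def2-SVP; the geometries are those optimised in the gas phase, and a solvent model enters by single-point energies on them. For this step the calculation gives a barrier of 12.0 kcal/mol in the gas phase and of 6.0 kcal/mol in a conductor-like polarizable continuum model of acetonitrile: a change of -6.0 kcal/mol. In the class as counted, 45 steps, the median shift of the barrier is -4.7 kcal/mol; eight of ten lie between -6.5 kcal/mol and -3.3 kcal/mol; this step, itself counted, lies within that span. If a further step of this class is in question, take 4.7 kcal/mol off its barrier in the gas phase to estimate the one in the conductor-like model of acetonitrile; the margin that goes with the estimate is 1.8 kcal/mol, the farthest that the span runs from its median; that margin is on the change of medium alone. For the step at hand, 12.0 kcal/mol less 4.7 kcal/mol gives 7.3 kcal/mol; the barrier computed in the conductor-like model of acetonitrile is 6.0 kcal/mol, so that 1.3 kcal/mol lies between the two, inside the margin; without the 4.7 kcal/mol of the rule the gap is 6.0 kcal/mol.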